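Let us start with what is drawn on the board. The ylide `C=C/[CH:8]=[N+:4](/C)[CH2-:3]` has two carbon ends around N4: C3 is a bare methylene end that carries the formal negative charge, and C8 carries a vinyl group. N4 itself bears a methyl group and the formal positive charge, and as we have written it, it is double-bonded to C8. The alkyne `c1cncc([C:1]#[CH:5])c1` has a pyridyl ring on C1 and a hydrogen on C5.

Each ylide end has to find an alkyne carbon, and there are two ways to pair them. We can join C8 to C5 and C3 to C1, the path we call substituted carbon at unsubstituted carbon: `C=C/[CH:8]=[N+:4](/C)[CH2-:3].c1cncc([C:1]#[CH:5])c1>>C=C[C@@H:8]1[N:4](C)[CH2:3][C:1](c2cccnc2)=[CH:5]1`. Or we can join C8 to C1 and C3 to C5, the path we call substituted carbon at substituted carbon: `C=C/[CH:8]=[N+:4](/C)[CH2-:3].c1cncc([C:1]#[CH:5])c1>>C=C[C@@H:8]1[N:4](C)[CH2:3][CH:5]=[C:1]1c1cccnc1`. Two bonds form on each path, and each product has a five-membered ring made of N4, C3, C1, C5 and C8. On both paths C8-N4 drops to a single bond, and the triple bond C1-C5 ends as a double bond. In one product the pyridyl-bearing C1 is bonded to C3; in the other it is bonded to C8, the carbon with the vinyl group.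

What would one expect from these structures alone? The forecaster reasoned that C3 would be the most nucleophilic site of the ylide. It reasoned that the pyridyl ring would polarize the triple bond toward C5, and that C5 would accept electron density most readily. The forecaster expected that pairing C3 with C5 would give the best orbital match. It thought that C8 and C1 would then be left with developing character, with the vinyl group stabilizing one and the pyridyl ring the other. The forecaster argued that the other pairing would leave developing charge on a carbon with no such help. It thought that bringing the vinyl and pyridyl groups together on C8-C1 would carry a penalty, and it judged that this penalty would weigh less than the electronic gain. The forecaster expected that the substituted carbon at substituted carbon path would have the lower barrier, and it guessed how wide the gap would be.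

Time for energies: energies are given in electronic energy at ωB97M-V/def2-TZVP//B3LYP-D3(BJ)/def2-SVP in the gas phase and a barrier is counted from the separated molecules, unless something else is named. On the order of the barriers, the blind forecast that the substituted carbon at substituted carbon path would have the lower barrier holds: the barrier in electronic energy above the separated molecules at ωB97M-V/def2-TZVP//B3LYP-D3(BJ)/def2-SVP in the gas phase on the substituted carbon at substituted carbon path, -1.5 kcal/mol, is lower than that on the substituted carbon at unsubstituted carbon path, 0.8 kcal/mol. The blind forecast of 2.0 kcal/mol for the gap by which the substituted carbon at substituted carbon path would lie below the other, both barriers taken in electronic energy above the separated molecules at ωB97M-V/def2-TZVP//B3LYP-D3(BJ)/def2-SVP in the gas phase, came out 0.3 kcal/mol too small, which counts as a hit.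

Now we walk each path to its transition state. At each one the reacting atoms form a ring of five atoms. By bond order is meant the Wiberg bond order in the IAO basis, by charge the IAO charge, at B3LYP-D3(BJ)/def2-SVP. Take the pairing that joins C8 to C5 and C3 to C1: C8-C5 has covered 23% of the way to its product bond order at the transition state of the substituted carbon at unsubstituted carbon path, and C3-C1 has covered 19% of the way to its product bond order. For the rival pairing, C8-C1 has covered 8% of the way to its product bond order at the transition state of the substituted carbon at substituted carbon path, and C3-C5 has covered 22% of the way to its product bond order. The transition state is early in both paths.

Setting the two saddle points side by side, the substituted carbon at substituted carbon path is favoured over the substituted carbon at unsubstituted carbon path, of the paths computed, and the barrier in electronic energy above the separated molecules at ωB97M-V/def2-TZVP//B3LYP-D3(BJ)/def2-SVP in the gas phase of the substituted carbon at unsubstituted carbon path lies 2.3 kcal/mol above that of the substituted carbon at substituted carbon path.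

What do the ylide ends look like at these two saddle points? The two paths are about the same in the charge on C8 and the charge on C3, all at the transition state. The alkyne carbons are where we look next. On the pairing of C8 with C5 we read C5 with a charge of -0.23 e at the transition state of the substituted carbon at unsubstituted carbon path beside C1 with a charge of -0.08 e. On the pairing of C8 with C1 the board shows C5 with a charge of -0.23 e at the transition state of the substituted carbon at substituted carbon path beside C1 with a charge of -0.06 e.

Then the two products. The reaction energy in electronic energy between the separate, relaxed molecules of the two sides at ωB97M-V/def2-TZVP//B3LYP-D3(BJ)/def2-SVP in the gas phase on the substituted carbon at substituted carbon path, -82.7 kcal/mol, and that on the substituted carbon at unsubstituted carbon path, -82.7 kcal/mol, are about the same.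

One further pair of barriers goes on the board: the barrier in electronic energy above the separated molecules at B3LYP-D3(BJ)/def2-SVP in the gas phase on the substituted carbon at substituted carbon path, -6.4 kcal/mol, is lower than that on the substituted carbon at unsubstituted carbon path, -1.4 kcal/mol.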